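`C[c:3]1[n:8][n:4](-c2cccc(-c3ccoc3)c2)[c:5](=O)[o:1]1`

With a methyl group on C3, an aryl group on N4 and an exocyclic carbonyl oxygen on C5, the reaction as drawn is `C[c:3]1[n:8][n:4](-c2cccc(-c3ccoc3)c2)[c:5](=O)[o:1]1>>C[C:3]#[N+:8][N-:4]c1cccc(-c2ccoc2)c1.O=[C:5]=[O:1]`. The step drawn here, read from left to right, is a loss of carbon dioxide from a 1,3,4-oxadiazol-2(3H)-one to a nitrile imine. The reactant is a neutral five-membered heterocycle built from one oxygen, two nitrogens and two carbons. In this ring, O1 links C3 to C5, N8 is bonded to C3, N4 is bonded to C5, and the two nitrogens are bonded to each other. In a drawing with localised bonds, C3 carries a double bond to N8. C5 is bonded to three heteroatoms: the carbonyl oxygen, O1 and N4. The three neighbours of N4 are N8, C5 and a carbon of the aryl group. That aryl group is a benzene ring bearing N4 on one carbon and, meta to it, a furan ring, joined through a ring carbon that is not adjacent to the furan oxygen. On the way to the products, C3-O1 breaks, and N4-C5 breaks. The ring opens into two separate molecules, and no bond forms between atoms that were apart in the reactant. One product is carbon dioxide, made up of C5, O1 and the former carbonyl oxygen; C5-O1 rises to a double bond, so C5 carries two double bonds to oxygen. The other product is an open chain of C3, N8 and N4, with the methyl group at one end and the aryl group at the other. C3-N8 is drawn there as a triple bond, N8 bears a formal positive charge, and N4 bears a formal negative charge. The energies are electronic, in the gas phase; both levels are run on one set of geometries, from B3LYP-D3(BJ)/def2-SVP; each reaction energy is taken between the separate, relaxed molecules of the two sides. At B3LYP-D3(BJ)/def2-SVP this step's reaction energy is 45.1 kcal/mol; at B3LYP-D3(BJ)/def2-TZVP it is 38.1 kcal/mol: a shift of -7.0 kcal/mol. For this class (111 counted steps), shifts run from -7.9 kcal/mol to -6.9 kcal/mol in eight cases of ten, with a median of -7.5 kcal/mol; among those counted, this step lies inside that span. As to a further step of the class, take 7.5 kcal/mol off its reaction energy at B3LYP-D3(BJ)/def2-SVP to estimate the one at B3LYP-D3(BJ)/def2-TZVP, give or take 0.6 kcal/mol, as far as that span reaches from the median; the margin tells how well the one level can stand in for the other in this class, not how accurate either is. On this step: 45.1 kcal/mol less 7.5 kcal/mol gives 37.6 kcal/mol; the value computed at B3LYP-D3(BJ)/def2-TZVP is 38.1 kcal/mol; 0.5 kcal/mol apart, inside the margin.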